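`[CH:4]#[N+:3][O-:8].COC(=O)[C:5]1=[CH:2]C(=O)C=CC1=O`

Bonds to make in this step, straight off the drawing: C4-C2 and O8-C5, in `[CH:4]#[N+:3][O-:8].COC(=O)[C:5]1=[CH:2]C(=O)C=CC1=O>>COC(=O)[C@:5]12C(=O)C=CC(=O)[C@H:2]1[CH:4]=[N:3][O:8]2`. None has to break outright. C2-C5 drops to a single bond, and C4-N3 drops to a double bond. On the left stands a small three-atom chain, C4, N3 and O8, with a positive formal charge on N3 and a negative one on O8, and C4 still carries its hydrogen. Its partner is a six-membered ring with two ketone carbonyls and a double bond C2-C5, and the ester group sits on C5. On the right, C2 and C5 belong to a second ring that runs through C4, N3 and O8.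

The step drawn here, read from left to right, is a 1,3-dipolar cycloaddition of a nitrile oxide to an alkene.

The saddle point and the minima on both sides were optimised at B3LYP-D3(BJ)/def2-SVP. At the saddle point the reacting atoms form a ring of five atoms, and the structure is s-cis: the non-reacting exocyclic carbonyl group on C5 has its oxygen on the same side of its bond to C5 as the double bond C2-C5.

Open questions for later me: how high is the saddle point above the separated molecules, how much energy does the whole step release, and how far do those two numbers differ from level to level on these same structures?

Convention, stated once: unless the sentence names something else, read every energy as electronic energy at B3LYP-D3(BJ)/def2-SVP in the gas phase and every barrier as measured from the separated molecules. At the level of the optimisation, the calculation has a barrier of 3.9 kcal/mol above the separated molecules, in electronic energy at B3LYP-D3(BJ)/def2-SVP in the gas phase. For the whole step it has a -34.9 kcal/mol reaction energy between the separate, relaxed molecules of the two sides, in electronic energy at B3LYP-D3(BJ)/def2-SVP in the gas phase.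

The next level keeps the basis set of the optimisation and changes the functional, as a single point on the optimised structures. Here the step comes out with a barrier of 3.1 kcal/mol above the separated molecules, in electronic energy at PBE0-D3(BJ)/def2-SVP//B3LYP-D3(BJ)/def2-SVP in the gas phase. Its overall balance is a -41.9 kcal/mol reaction energy between the separate, relaxed molecules of the two sides, in electronic energy at PBE0-D3(BJ)/def2-SVP//B3LYP-D3(BJ)/def2-SVP in the gas phase. With B3LYP-D3(BJ)/def2-SVP as the reference, PBE0-D3(BJ)/def2-SVP//B3LYP-D3(BJ)/def2-SVP moves the barrier, counted from the separated molecules, by no more than 0.8 kcal/mol, in electronic energy in the gas phase: the two values count as about the same.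

The remaining level changes functional and basis set at once, again as a single point on those structures. This single point yields a barrier of 11.2 kcal/mol above the separated molecules, in electronic energy at ωB97X-D/def2-TZVP//B3LYP-D3(BJ)/def2-SVP in the gas phase. The overall balance comes to a -37.9 kcal/mol reaction energy between the separate, relaxed molecules of the two sides, in electronic energy at ωB97X-D/def2-TZVP//B3LYP-D3(BJ)/def2-SVP in the gas phase. With B3LYP-D3(BJ)/def2-SVP as the reference, ωB97X-D/def2-TZVP//B3LYP-D3(BJ)/def2-SVP gives a barrier, counted from the separated molecules, that is 7.3 kcal/mol higher, in electronic energy in the gas phase.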